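The question is what the two molecules of this step are, which bonds are new on the product side, which are gone, and what stands on the atoms that react. In `Fc1ccc([C:3]#[N+:9][CH2-:2])cc1.FC(F)(F)[C:6]#[CH:7]>>Fc1ccc([C:3]2=[N:9][CH2:2][C:6](C(F)(F)F)=[CH:7]2)cc1`, a para-fluorophenyl ring sits on C3, two hydrogens sit on C2, a trifluoromethyl group sits on C6 and one hydrogen sits on C7.

The step drawn here, read from left to right, is a 1,3-dipolar cycloaddition of a nitrile ylide to an alkyne.

The ylide `[CH2-:2][N+:9]#[C:3]c1ccc(F)cc1` supplies a chain of three atoms, C3, N9 and C2, with a triple bond from C3 to N9, a formal positive charge on N9 and a formal negative charge on C2. The alkyne `[CH:7]#[C:6]C(F)(F)F` supplies two atoms, C6 and C7, with C7 as its terminal carbon. The product `Fc1ccc([C:3]2=[N:9][CH2:2][C:6](C(F)(F)F)=[CH:7]2)cc1` is a single molecule with a ring of five atoms, four carbons and one nitrogen. Two bonds form. C3-C7 is a new bond from the aryl-bearing end of the ylide to the hydrogen-bearing carbon of the alkyne. C2-C6 is a new bond from the methylene end of the ylide to the carbon that bears the trifluoromethyl group. No bond is drawn as broken outright. C7-C6, a triple bond in the alkyne, is drawn as a double bond in the product. The carbon-nitrogen triple bond of the ylide is likewise drawn as a double bond there. The product side carries neither of the formal charges of the ylide.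

Geometries, harmonic frequencies and energies are all computed at B3LYP-D3(BJ)/def2-SVP in the gas phase; in this class two molecules become one; both reaction energies are taken between the separate, relaxed molecules of the two sides, the reactant side's energy being taken off the product side's. A correction of +5.5 kcal/mol leads from this step's reaction energy of -100.7 kcal/mol in electronic energy to -95.2 kcal/mol with zero-point energy. Every vibration keeps some energy even at absolute zero, its zero-point energy; one molecule made from two has more vibrations than the two had together. Taking every class together, over 22,029 computed steps in which two molecules become one, none larger than 28 non-hydrogen atoms, the median correction is +4.5 kcal/mol, four in five from +3.4 kcal/mol to +5.6 kcal/mol; for a step whose class is not counted, that gives: electronic reaction energy plus 4.5 kcal/mol, margin 1.1 kcal/mol. That margin comes from the classes counted, most of them cycloadditions, and holds less often outside them. Set apart as this class, 296 counted steps show a median correction of +5.7 kcal/mol, with +5.4 kcal/mol to +6.4 kcal/mol for four in five; the step told here stands inside that range. Knowing the class sharpens the estimate: add 5.7 kcal/mol to the electronic reaction energy of a further step to reach the one with zero-point energy, margin 0.7 kcal/mol, as far as that range reaches from the median; neither margin says how accurate a reaction energy is at this level: each measures the spread of the correction. Here the rule by the count of molecules yields -96.2 kcal/mol and the calculation -95.2 kcal/mol: a gap of 1.0 kcal/mol, inside that rule's margin of 1.1 kcal/mol. The class's rule on this step: -100.7 kcal/mol plus 5.7 kcal/mol gives -95.0 kcal/mol, 0.2 kcal/mol from the computed -95.2 kcal/mol, inside the class's margin of 0.7 kcal/mol; the nearer estimate is the class's.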